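What is the barrier of the step `[CH2:4]=[S+:7][O-:8].CC(=O)[C:3]#[CH:5]>>CC(=O)[C:3]1=[CH:5][CH2:4][S:7][O:8]1`, and which of its several correct values is being quoted?

Two bonds form, C4-C5 and O8-C3. As drawn, no bond breaks outright: C4-S7 drops to a single bond, and the triple bond C5-C3 becomes a double bond. The atoms C3, C5, C4, S7 and O8 end up in a five-membered ring, and the acetyl group stays on C3. As drawn, from left to right, this step is a 1,3-dipolar cycloaddition of a sulfine (a thiocarbonyl oxide) to an alkyne.

Three questions are open. How high is the saddle point of this step? How far does that height move with the kind of energy? How far does it move with the method and the surrounding medium?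

Barriers are counted from the separated molecules; unless something else is named they are given in electronic energy, in the gas phase, at ωB97M-V/def2-TZVP//B3LYP-D3(BJ)/def2-SVP. The calculation gives a barrier of 17.5 kcal/mol in electronic energy above the separated molecules at ωB97M-V/def2-TZVP//B3LYP-D3(BJ)/def2-SVP in the gas phase.

The next item to bring in is zero-point vibration. It leaves the step with a barrier of 18.7 kcal/mol in electronic energy with zero-point energy above the separated molecules at ωB97M-V/def2-TZVP//B3LYP-D3(BJ)/def2-SVP in the gas phase. Thermal terms come next, and the saddle point then stands at a barrier of 18.1 kcal/mol in enthalpy above the separated molecules at ωB97M-V/def2-TZVP//B3LYP-D3(BJ)/def2-SVP in the gas phase.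

The free energy of activation is the difference in Gibbs free energy between the saddle point and the starting state, at a stated temperature and standard state. For this step it appears as a barrier of 30.8 kcal/mol in free energy (harmonic, 1 atm) above the separated molecules at ωB97M-V/def2-TZVP//B3LYP-D3(BJ)/def2-SVP in the gas phase. The low vibrational modes can be handled in another way, and that treatment yields a barrier of 31.1 kcal/mol in free energy (low modes after Grimme, 1 atm) above the separated molecules at ωB97M-V/def2-TZVP//B3LYP-D3(BJ)/def2-SVP in the gas phase. The last choice is the standard state. With the other reference concentration, the step stands at a barrier of 28.9 kcal/mol in free energy (harmonic, 1 M) above the separated molecules at ωB97M-V/def2-TZVP//B3LYP-D3(BJ)/def2-SVP in the gas phase, and at a barrier of 29.2 kcal/mol in free energy (low modes after Grimme, 1 M) above the separated molecules at ωB97M-V/def2-TZVP//B3LYP-D3(BJ)/def2-SVP in the gas phase.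

Now the geometries stay fixed and the method changes. The barrier in electronic energy above the separated molecules in the gas phase, always with the saddle point and the minima on both sides as optimised at B3LYP-D3(BJ)/def2-SVP, comes to 6.6 kcal/mol at B3LYP-D3(BJ)/def2-SVP, 13.2 kcal/mol at B3LYP-D3(BJ)/def2-TZVP, 12.0 kcal/mol at PBE0-D3(BJ)/def2-TZVP and 17.5 kcal/mol at ωB97M-V/def2-TZVP. Taking the shifts one at a time, going from B3LYP-D3(BJ)/def2-SVP to B3LYP-D3(BJ)/def2-TZVP//B3LYP-D3(BJ)/def2-SVP, in electronic energy in the gas phase, raises the barrier, counted from the separated molecules, by 6.6 kcal/mol. Likewise, going from B3LYP-D3(BJ)/def2-SVP to PBE0-D3(BJ)/def2-TZVP//B3LYP-D3(BJ)/def2-SVP, in electronic energy in the gas phase, raises the barrier, counted from the separated molecules, by 5.4 kcal/mol.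

What does a surrounding medium do to the saddle point? Going from the gas phase to a conductor-like polarizable continuum model of acetonitrile at B3LYP-D3(BJ)/def2-SVP, in electronic energy, raises the barrier, counted from the separated molecules, by 1.4 kcal/mol, while going from the gas phase to the SMD (solvation model based on density) continuum model of acetonitrile at B3LYP-D3(BJ)/def2-SVP, in electronic energy, moves the barrier, counted from the separated molecules, by 0.1 kcal/mol, which counts as about the same. For the second medium, going from the gas phase to a conductor-like polarizable continuum model of toluene at B3LYP-D3(BJ)/def2-SVP, in electronic energy, moves the barrier, counted from the separated molecules, by 0.9 kcal/mol, which counts as about the same, while going from the gas phase to the SMD (solvation model based on density) continuum model of toluene at B3LYP-D3(BJ)/def2-SVP, in electronic energy, moves the barrier, counted from the separated molecules, by 0.1 kcal/mol, which counts as about the same.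

The path ends in the ring `CC(=O)C1=CCSO1`, with a reaction energy of -49.6 kcal/mol in electronic energy between the minima at the two ends of the path at ωB97M-V/def2-TZVP//B3LYP-D3(BJ)/def2-SVP in the gas phase. Beside it stands a reaction energy of -60.4 kcal/mol in electronic energy between the minima at the two ends of the path at B3LYP-D3(BJ)/def2-SVP in the gas phase.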